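`C[Si](C)(C)O[C@H:7]1[CH:3]=[N:5][CH2:1]1>>C[Si](C)(C)O/[CH:7]=[CH:3]/[N:5]=[CH2:1]`

`CC(C)[C@H:7]1[CH:3]=[N:5][CH2:1]1>>CC(C)/[CH:7]=[CH:3]/[N:5]=[CH2:1]`

Read from left to right, both reactions drawn here are of one class: each is a four-electron ring opening of a 1-azetine.

What stays the same in the trimethylsiloxy member and the isopropyl member is the ring: each reactant is built on one four-membered ring of one nitrogen and three carbons. Going round it, C7 is joined to C3, C3 is double-bonded to N5, N5 is joined to C1, and C1 is joined to C7. C1 is a methylene carbon, and C3 and C7 each bear one hydrogen. In both reactions the C7-C1 bond breaks and the ring opens. C7-C3 rises to a double bond, C3-N5 drops to a single bond, and N5-C1 rises to a double bond. The one group that is changed sits on C7, an atom of the breaking bond: a trimethylsiloxy group, joined through its oxygen, in the trimethylsiloxy member, and an isopropyl group in the isopropyl member. Each product is an open chain in the order C1, N5, C3, C7, with a methylene end at C1 and the changed group on C7.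

At 1.0 kcal/mol or less a gap counts as too close to call; for either member a barrier is the height above the reactant at its lowest located minimum; every barrier below is an electronic energy in the gas phase; each structure is the one optimised at B3LYP-D3(BJ)/def2-SVP, whatever the level of its energy.

For the trimethylsiloxy member the barrier at B3LYP-D3(BJ)/def2-SVP is 24.6 kcal/mol, for the isopropyl member it is 33.2 kcal/mol: the two lie 8.6 kcal/mol apart, and the trimethylsiloxy member has the lower barrier.

The trimethylsiloxy member comes to a barrier of 23.8 kcal/mol at B3LYP-D3(BJ)/def2-TZVP, the isopropyl member to one of 31.6 kcal/mol: the trimethylsiloxy member has the lower barrier, by 7.8 kcal/mol.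

The change from B3LYP-D3(BJ)/def2-SVP to B3LYP-D3(BJ)/def2-TZVP moves the trimethylsiloxy member's barrier by -0.8 kcal/mol and the isopropyl member's by -1.6 kcal/mol; taken as the isopropyl member's barrier less the trimethylsiloxy member's, the gap is +8.6 kcal/mol at B3LYP-D3(BJ)/def2-SVP and +7.8 kcal/mol at B3LYP-D3(BJ)/def2-TZVP, a move of 0.8 kcal/mol.

Among 399 counted pairs that 336 reactions of the class form, the sizes of the moves have these medians: 1.3 kcal/mol for a barrier, 0.3 kcal/mol for a gap; for eight of ten gaps the move is 1.0 kcal/mol or less; where the gap is called at B3LYP-D3(BJ)/def2-SVP, in 266 pairs, the order holds at B3LYP-D3(BJ)/def2-TZVP in 243, turns in none and is too close to call in 23; the count takes in this pair too.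

With a further pair of the class in view, carry the gap over from B3LYP-D3(BJ)/def2-SVP to B3LYP-D3(BJ)/def2-TZVP unchanged and allow 1.0 kcal/mol, which covers eight cases of ten; against a gap's 0.3 kcal/mol, a barrier's own median move is 1.3 kcal/mol: twice as much or more; these numbers are on the change of level alone, not on how true either level is.

This pair's gap moves by 0.8 kcal/mol, within the allowance of 1.0 kcal/mol; the pair's order holds: the trimethylsiloxy member has the lower barrier at B3LYP-D3(BJ)/def2-SVP and at B3LYP-D3(BJ)/def2-TZVP.

How often such an estimate holds was counted on some computed cases of the class; for further cases it may hold less often.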